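`C[C:5]#[N+:2][S-:7].CC(C)(C)[C:9]#[CH:8]>>CC(C)(C)[c:9]1[c:5](C)[n:2][s:7][cH:8]1`

`COC[C:5]#[N+:2][S-:7].CC(C)(C)[C:9]#[CH:8]>>COC[c:5]1[n:2][s:7][cH:8][c:9]1C(C)(C)C`

The pair shown is made of two reactions of a single class: from left to right as drawn, a 1,3-dipolar cycloaddition of a nitrile sulfide to an alkyne each time.

In the methyl member and the methoxymethyl member alike, the left-hand side holds two molecules, a nitrile sulfide and a terminal alkyne, and the right-hand side holds one molecule with a five-membered ring. The alkyne carries a tert-butyl group on C9 and a hydrogen on C8. The ring atoms are, in order, C5, N2, S7, C8 and C9. The right-hand side has two bonds that the left-hand side has not: C5-C9 and S7-C8. No bond between labelled atoms is gone from the drawing. C5-N2 and C9-C8, drawn triple on the left, are ring bonds on the right, and the formal charges on N2 and S7 are gone. The one changed group is the substituent on C5: a methyl group in the methyl member, and in the methoxymethyl member a methoxymethyl group, whose methylene carbon is bonded to C5 and whose oxygen stands two bonds from C5. On both sides of each reaction the group sits directly on C5, an atom of the new bond C5-C9: on the left-hand side on the nitrile sulfide carbon, on the right-hand side on the ring carbon between N2 and C9.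

Structures are not part of the comparison: reactants and products are those of B3LYP-D3(BJ)/def2-SVP, and so are the harmonic frequencies; either member's reaction energy is a difference between the separate, relaxed molecules of the two sides: right-hand side less left-hand side; only the kind of energy changes; level and medium stay B3LYP-D3(BJ)/def2-SVP and the gas phase; lower means more negative or less positive, and a lower member is named only where the two differ by more than 1.0 kcal/mol; in the free energies the temperature is 298.15 K and each molecule is an ideal gas at 1 atm; where two molecules become one, the free motion of two is traded for vibration in one, and the entropy so lost puts the reaction energy in free energy above the electronic one. Taken in electronic energy, the reaction energy is -76.7 kcal/mol in the methyl member's case and -81.1 kcal/mol in the methoxymethyl member's; the two differ by 4.4 kcal/mol, with the methoxymethyl member the lower. The methyl member has a reaction energy of -59.4 kcal/mol in free energy, the methoxymethyl member one of -62.3 kcal/mol: the methoxymethyl member is lower in reaction energy by 2.9 kcal/mol. Subtracting the methyl member's reaction energy from the methoxymethyl member's gives the energy of a formal exchange: the methoxymethyl member's reaction forwards, the methyl member's backwards. The methyl member's reaction energy shifts by +17.3 kcal/mol between electronic energy and free energy; the methoxymethyl member's shifts by +18.8 kcal/mol; the difference was -4.4 kcal/mol and becomes -2.9 kcal/mol: a change of 1.5 kcal/mol. For 363 pairs from 281 reactions of the class, 0.3 kcal/mol is the median size of a difference's change, 16.9 kcal/mol that of a reaction energy's shift; in eight pairs out of ten the change is 0.8 kcal/mol or less; 186 pairs can be ranked in electronic energy, and in free energy the ranking is unchanged in 170, reversed in none and lost, as too close, in 16; this pair is part of that count. Given a further pair from this class, the difference in electronic energy serves as the estimate in free energy, to within 0.8 kcal/mol eight times out of ten; the ranking is kept in 170 of 186 ranked pairs; single reaction energies are shifted at least twice as much, 16.9 kcal/mol against 0.3 kcal/mol in the median; the 0.8 kcal/mol reflects how the differences scatter, not how accurate the harmonic treatment is. This pair's own difference changes by 1.5 kcal/mol between the two settings, outside the rule's 0.8 kcal/mol; in electronic energy as in free energy, the lower reaction energy belongs to the methoxymethyl member.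

How often such an estimate holds was counted on some computed cases of the class; for further cases it may hold less often.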